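The ring in which the bonds change can be read from the reaction as drawn, `FC(F)(F)[C:5]#[N+:7][O-:3].COC[C:1](C(F)F)=[O:6]>>COC[C@@:1]1(C(F)F)[O:3][N:7]=[C:5](C(F)(F)F)[O:6]1`.

The step drawn here, read from left to right, is a 1,3-dipolar cycloaddition of a nitrile oxide to a carbonyl group.

Which molecules stand on the two sides? On the left are two. `[O-:3][N+:7]#[C:5]C(F)(F)F` is the nitrile oxide, a chain of O3, N7 and C5, with a trifluoromethyl group on C5, a formal positive charge on N7 and a formal negative charge on O3. `COC[C:1](=[O:6])C(F)F` is a ketone: O6 is its carbonyl oxygen, and its carbonyl carbon C1 bears a difluoromethyl group and a methoxymethyl group. On the right is one molecule, `COC[C@@:1]1(C(F)F)[O:3][N:7]=[C:5](C(F)(F)F)[O:6]1`, with no formal charges and a ring of five atoms: C1, O3, N7, C5 and O6.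

Which bonds are new on the right? Two bonds form. C5-O6 forms between the nitrile oxide's carbon and the carbonyl oxygen. O3-C1 forms between the nitrile oxide's oxygen and the carbonyl carbon.

Which bonds are gone? No pair of atoms bonded on the left is parted on the right. C5-N7, a triple bond on the left, is a double bond on the right. O6-C1 drops to a single bond.

What does the drawing show at C1 on the right? C1 is a stereocentre there, drawn as one of its two mirror forms.

The level is B3LYP-D3(BJ)/def2-SVP in the gas phase, for geometries and harmonic frequencies too; throughout this class two molecules become one; the two reaction energies told here are taken between the separate, relaxed molecules of the two sides, as the product side's energy less the reactant side's. This step's reaction energy is -37.1 kcal/mol in electronic energy and -33.8 kcal/mol with zero-point energy: a correction of +3.3 kcal/mol. Zero-point energy is what vibrations hold even at absolute zero; two molecules end as one, so free motion has turned into further vibrations, and the product side holds more zero-point energy. Over 22,029 computed steps of every class in which two molecules become one (up to 28 non-hydrogen atoms), the middle one of the corrections is +4.5 kcal/mol; four in five stay between +3.4 kcal/mol and +5.6 kcal/mol; a step of an unknown class can go by this: add 4.5 kcal/mol to its electronic reaction energy, give or take 1.1 kcal/mol. That count is mostly of cycloadditions, though, and a whole class of any kind can lie outside its margin. Counting this class alone, 73 steps give a median correction of +3.8 kcal/mol, four in five between +3.1 kcal/mol and +4.8 kcal/mol; the step told here stands inside that range. The finer rule puts the reaction energy with zero-point energy of a further step of the class at its electronic reaction energy plus 3.8 kcal/mol, margin 1.0 kcal/mol, that range's farthest reach from its median; what the margin covers is the correction's spread, not the error of a reaction energy. For this step the coarser estimate is -32.6 kcal/mol, the computed value -33.8 kcal/mol: 1.2 kcal/mol away, outside the coarser rule's margin of 1.1 kcal/mol. With the class's median instead, -37.1 kcal/mol plus 3.8 kcal/mol makes -33.3 kcal/mol, 0.5 kcal/mol away from the computed -33.8 kcal/mol, inside the class's margin of 1.0 kcal/mol; the nearer estimate is the class's.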